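How high is the barrier when the cyclohexane ring in this molecule leaves its chair? Start with the drawing: `COc1ccc(N(C(=O)CN2C=C[N:7]([CH:6]3[CH2:1][CH2:2][CH2:5][CH2:3][CH2:4]3)C(=O)[C@H](Cc3ccccc3)C2=O)C(C)C)cc1`. Trace the labels round the saturated six-membered ring: C6-C4, C4-C3, C3-C5, C5-C2, C2-C1, and C1-C6 closing it. C5 sits across the ring from C6, and C6 is the lone ring atom with a substituent, N7. That nitrogen belongs to a seven-membered ring holding a second nitrogen, a carbon-carbon double bond, and two carbonyl groups flanking a carbon that bears a benzyl group. The second nitrogen carries an amide arm, and the amide nitrogen holds an isopropyl group and a methoxyphenyl group. The motion is a cyclohexane ring passing out of its chair. Every bond stays in place along the way, and the drawing at the end is the drawing at the start. A neural network potential named OrbMol v2 provided both geometries and energies.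

The forecaster read the ring as plain cyclohexane with one passenger, all six atoms saturated and only C6 substituted. It reasoned that leaving the chair meant crossing a half-chair-like region with neighbouring bonds nearly eclipsed and one angle strained, and that this cost would set the barrier. N7 looked large but flat, and the forecaster pictured the hydrogen on C6 lying near the plane of N7, with the pucker developing at the far end around C3 and C5 while N7 stayed pseudo-equatorial. On that picture the substituent changed the barrier only slightly, any relief from easy widening at C6 being offset by crowding against C1 and C4. For the end point it saw no strong flagpole contact, a seven-membered ring free to rotate a little about C6-N7, and benzyl and aryl groups too remote to matter. It therefore placed the twist-boat a little under the parent value, reasoning that the chair already carried some strain around C6.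

Now the calculated path, read from C6 outward. N7 on C6 is equatorial in the starting chair. The two minima are a chair and a boat-like form. The total pucker of the ring is 0.58 Å in the chair, 0.58 Å at the top and 0.77 Å in the boat-like form. Gas-phase electronic energy is meant, counted from the first minimum, where nothing else is named. The top of the path is a saddle point 10.9 kcal/mol above the start in electronic energy. The path was traced from a single initial conformer. The forecast of 10.7 kcal/mol for the barrier in electronic energy was 0.2 kcal/mol too low. The same saddle carries a free energy barrier of 11.2 kcal/mol at 298 K (low modes after Grimme). The step ends 6.2 kcal/mol above its start in electronic energy. The free energy of the step at 298 K comes to 6.1 kcal/mol. On the end minus the start in electronic energy the forecaster gave 5.7 kcal/mol, which is 0.5 kcal/mol too low. The boat-like form faces a return barrier of 4.7 kcal/mol in electronic energy. Keep the pedigree in the margin. The potential was fitted to ωB97M-V in def2-TZVPD. One last line marks the edge of these notes. The step ends short of the opposite chair, which was not computed.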